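Let us start with the drawing, so look at this step: `CC(=O)/[CH:2]=[N+:3](/C)[O-:6].C[C:8](C(=O)C(F)(F)F)=[CH2:1]>>CC(=O)[C@H:2]1[N:3](C)[O:6][CH2:1][C@@:8]1(C)C(=O)C(F)(F)F`. What sits on the reacting atoms? C2 carries a hydrogen and an acetyl group, and it is double-bonded to N3. N3 bears a methyl group and O6, with a formal positive charge on the nitrogen and a formal negative charge on the oxygen. In the other molecule C8 carries a methyl group and a trifluoroacetyl group, and its double bond runs to C1, a bare methylene end. Which bonds have to change? Two bonds form, C2-C8 and O6-C1. C2-N3 drops to a single bond, and C8-C1 drops to a single bond. The product holds a ring of five atoms: C2, N3, O6, C1 and C8.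

As drawn, from left to right, this step is a 1,3-dipolar cycloaddition of a nitrone to an alkene.

Now a question that sounds simple: how high is the barrier? One saddle point can be quoted as several numbers, all of them correct, so you have to ask what kind of energy is meant and where the count starts. Before anything else, fix the terms: unless the sentence names something else, read every energy as electronic energy at ωB97M-V/def2-TZVP on geometries from B3LYP-D3(BJ)/def2-SVP in the gas phase and every barrier as measured from the separated molecules. This step's numbers are for its exo transition state.

Here the calculation finds a barrier of 12.4 kcal/mol at ωB97M-V/def2-TZVP//B3LYP-D3(BJ)/def2-SVP in the gas phase, in electronic energy, above the separated molecules. Add the zero-point energy, and the step has a barrier of 13.6 kcal/mol at ωB97M-V/def2-TZVP//B3LYP-D3(BJ)/def2-SVP in the gas phase, in electronic energy with zero-point energy, above the separated molecules. The enthalpy of activation is the heat content of the transition state minus that of the starting molecules, with the vibrational energy and the pressure-volume term included at the chosen temperature. Enthalpy comes next, with a barrier of 13.1 kcal/mol at ωB97M-V/def2-TZVP//B3LYP-D3(BJ)/def2-SVP in the gas phase, in enthalpy, above the separated molecules.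

What about free energy? Here the calculation places a barrier of 27.7 kcal/mol at ωB97M-V/def2-TZVP//B3LYP-D3(BJ)/def2-SVP in the gas phase, in free energy (harmonic, 1 atm), above the separated molecules. Treat the low modes after Grimme, and you arrive at a barrier of 28.1 kcal/mol at ωB97M-V/def2-TZVP//B3LYP-D3(BJ)/def2-SVP in the gas phase, in free energy (low modes after Grimme, 1 atm), above the separated molecules. What does the standard state do? With the low modes kept that way, the step shows a barrier of 26.2 kcal/mol at ωB97M-V/def2-TZVP//B3LYP-D3(BJ)/def2-SVP in the gas phase, in free energy (low modes after Grimme, 1 M), above the separated molecules. With harmonic low modes on that standard state, the figure is a barrier of 25.8 kcal/mol at ωB97M-V/def2-TZVP//B3LYP-D3(BJ)/def2-SVP in the gas phase, in free energy (harmonic, 1 M), above the separated molecules.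

All of these count from the separated molecules. Where else can you start? The two partners can settle into a complex, and that minimum makes a zero of its own. From there the calculation reports a barrier of 16.6 kcal/mol at ωB97M-V/def2-TZVP//B3LYP-D3(BJ)/def2-SVP in the gas phase, in electronic energy, above the complex of the two partners. In free energy, that zero gives a barrier of 18.3 kcal/mol at ωB97M-V/def2-TZVP//B3LYP-D3(BJ)/def2-SVP in the gas phase, in free energy (low modes after Grimme, 1 M), above the complex of the two partners.

And where does the step lead? The step has a -23.8 kcal/mol reaction energy at ωB97M-V/def2-TZVP//B3LYP-D3(BJ)/def2-SVP in the gas phase, in electronic energy, between the minima at the two ends of the path. The path shows a -15.2 kcal/mol reaction energy at B3LYP-D3(BJ)/def2-SVP in the gas phase, in electronic energy, between the minima at the two ends of the path.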